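`[CH2:2]=[N+:6]=[N-:3].CC[C:9]#[C:8]C>>CC[C:9]1=[C:8](C)[N:3]=[N:6][CH2:2]1`

`[CH2:2]=[N+:6]=[N-:3].COC[C:9]#[C:8]C>>COC[C:9]1=[C:8](C)[N:3]=[N:6][CH2:2]1`

Taken from left to right as drawn, each of the two reactions is a 1,3-dipolar cycloaddition of a diazo compound to an alkyne.

One group differs: the ethyl member has an ethyl group on C9, and the methoxymethyl member has a methoxymethyl group there. The left-hand side of each reaction is diazomethane, with its chain C2, N6, N3, plus an alkyne whose triple-bonded carbons are C9 and C8. The right-hand side of each is one molecule, built on a five-membered ring of C2, N6, N3, C8 and C9. New on the right are C2-C9 and N3-C8, the two bonds that form. C2-N6 drops to a single bond, the C9-C8 triple bond is a double bond in the ring, and the formal charges on N6 and N3 are gone. Note for later: the varied group sits directly on C9 on both sides, an atom whose bonds change. On the left C9 is an alkyne carbon; on the right it is a ring carbon bonded to C2.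

The same structures, those optimised at B3LYP-D3(BJ)/def2-SVP, are used at both levels; which member has the lower, that is the more negative, reaction energy is said only for differences above 1.0 kcal/mol; one definition serves both members: right-hand side less left-hand side, taken between the separate, relaxed molecules of the two sides; the four reaction energies are electronic energies, computed for the gas phase.

For the reaction energy at B3LYP-D3(BJ)/def2-SVP the calculation returns -53.1 kcal/mol for the ethyl member and -54.8 kcal/mol for the methoxymethyl member: a difference of 1.7 kcal/mol, and the methoxymethyl member lies lower.

At B3LYP-D3(BJ)/def2-TZVP the ethyl member shows a reaction energy of -48.6 kcal/mol, the methoxymethyl member one of -49.9 kcal/mol; the difference comes to 1.3 kcal/mol, and the lower value belongs to the methoxymethyl member.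

The difference, the methoxymethyl member's reaction energy less the ethyl member's, is what a formal exchange would cost or give: the methoxymethyl member's reaction forwards together with the ethyl member's backwards.

As the level changes, the ethyl member's reaction energy shifts by +4.5 kcal/mol, the methoxymethyl member's by +4.9 kcal/mol; the difference between the two changes by 0.4 kcal/mol, from -1.7 kcal/mol to -1.3 kcal/mol.

In this class, where 566 pairs of 491 reactions are counted, the median sizes are 5.3 kcal/mol for the shift of a reaction energy and 0.6 kcal/mol for the change of a difference; in eight pairs out of ten the change stays at 1.2 kcal/mol or less; a lower member is named at B3LYP-D3(BJ)/def2-SVP in 448 pairs; at B3LYP-D3(BJ)/def2-TZVP that member stays lower in 390, gives way in 3, and the call is too close in 55; this pair is one of the pairs counted for the class.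

If a further pair from the class is to be judged, the difference at B3LYP-D3(BJ)/def2-TZVP can be put equal to the one at B3LYP-D3(BJ)/def2-SVP, a rule that is off by 1.2 kcal/mol or less eight times out of ten; the ranking is kept in 390 of 448 ranked pairs; single reaction energies are shifted at least twice as much, 5.3 kcal/mol against 0.6 kcal/mol in the median; what is measured is the change of level, not the error of either level.

The rule, applied to this pair, misses by 0.4 kcal/mol, within the 1.2 kcal/mol allowed; the ranking is the same both times: the methoxymethyl member lies lower at B3LYP-D3(BJ)/def2-SVP and at B3LYP-D3(BJ)/def2-TZVP.

How often such an estimate holds was counted on some computed cases of the class; for further cases it may hold less often.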